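The bonds to be made and broken can all be read from this drawing: `O=[C:1]1[CH2:6][C@H:4](c2ccc(Br)cc2)[O:9]1>>O=[C:1]=[O:9].Brc1ccc([CH:4]=[CH2:6])cc1`. C6-C1 and C4-O9 have to break. C6-C4 rises to a double bond, and O9-C1 rises to a double bond. As drawn, from left to right, this step is a loss of carbon dioxide from a beta-lactone ([2+2] cycloreversion to an alkene).

The reactant `O=[C:1]1[CH2:6][C@H:4](c2ccc(Br)cc2)[O:9]1` is one molecule built around a four-membered ring. Going round that ring, C1 is bonded to C6, C6 to C4, C4 to O9, and O9 back to C1. C1 is the carbonyl carbon of the lactone: it carries a doubly bonded oxygen outside the ring, with the ring oxygen O9 as its neighbour on one side and the methylene carbon C6 on the other. C6 bears two hydrogens beside its two ring bonds. C4 is the one stereocentre in the molecule. Beside its ring bonds to C6 and O9, it bears one hydrogen and an aryl group, a benzene ring with bromine para to the point of attachment. The aryl group therefore stands on the carbon that holds the carbon-oxygen bond to be broken. No hydrogen changes its place in this step.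

The products are two separate molecules. In carbon dioxide `O=[C:1]=[O:9]`, C1 now bears two doubly bonded oxygens, O9 being one of them. In the styrene `[CH2:6]=[CH:4]c1ccc(Br)cc1`, the new double bond joins C4 and C6, leaving C4 with its hydrogen and aryl group, and C6 as a methylene end.

Geometries from B3LYP-D3(BJ)/def2-SVP; on them electronic energies in the gas phase, barriers from the reactant at its lowest located minimum. The barrier of this step: 39.6 kcal/mol at M06-2X/def2-TZVP; 39.2 kcal/mol at ωB97M-V/def2-TZVP; the move, -0.4 kcal/mol. Eight of ten of the 166 steps of its class computed alike show a move between -1.2 kcal/mol and 0.0 kcal/mol, with a median of -0.6 kcal/mol: this step lies inside that span. The barrier at M06-2X/def2-TZVP with the class's median added came within 0.6 kcal/mol of the barrier at ωB97M-V/def2-TZVP in eight of ten or more of these steps: allow for as much on a next step of the class. For this step too the sum came within the allowance: 39.0 kcal/mol, 0.2 kcal/mol from its barrier at ωB97M-V/def2-TZVP.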